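How high is the barrier for this step? Begin with the drawing, and read it atom by atom.

`[Pd:2]<-1(<-[P:6](C(C)(C)C)(C)C(C)(C)C)([Br:1])(<-[CH2:3]=[CH:4]1C(=O)OC)[c:5]1c(OC)cc(N2CC[C@@H]3CN[C@@H]3C2)cn1>>[Pd:2]<-1([Br:1])(<-[P:6](C)(C(C)(C)C)C(C)(C)C)[C@H:4](C(=O)OC)[CH2:3][c:5]21ncc(N1C[C@@H]3[C@H](CC1)CN3)cc2OC`

Look first at the two organic partners on Pd2. C5 belongs to a pyridine ring, and the ring nitrogen is bonded to it. The other ring carbon bonded to C5 carries a methoxy group, and further round the ring sits a fused bicyclic diamine, attached through one of its nitrogens. In the alkene C3-C4, C4 bears a methyl ester and C3 is the unsubstituted end. Arrows in the drawing mark atoms through which ligands lend electrons to the metal, and arrows from neighbouring carbons stand for one side-on hold. At the start Pd2 bears di-tert-butylmethylphosphine and bromide. The step is the shift of an aryl carbon from palladium to a bound alkene. As drawn, C5-C3 forms, Pd2-C3 breaks, C3-C4 drops from a double to a single bond, Pd2-C4 becomes a full single bond and Pd2-C5 loosens. Energies and structures come from the neural network potential OrbMol v2. On Pd2, C5 lies opposite Br1 at the start and C4 opposite P6 at the end; rearranged forms were not computed. At the start the alkene already lies in the plane of the other ligands, and the cost of turning it from an upright form is not counted. At the end C5 still fills a site on Pd2, and the drawing gives this looser hold as an arrow.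

The forecaster was given the drawing, the kind of step, the method and a note on the starting form, but no number. The forecaster read C5 as already well placed for migration, with little reorganisation needed, and took the crowding from the phosphine as a push on the aryl toward the alkene. It judged that the phosphine's strong donation kept the metal electron-rich, and that a neutral bromide complex was less electrophilic than a cationic one, which raised the barrier. Against that, it reasoned that the ester made the alkene a good acceptor, left C3 electrophilic and unhindered, and stabilised the developing bond from Pd2 to C4. The electron-poor pyridyl ring seemed a less eager migrant, only partly helped by its methoxy and amino groups, and the ester-bearing alkene promised a fairly deep starting minimum, which together pointed to a moderate barrier. The forecaster pictured an ordinary saddle in which Pd2, C5, C3 and C4 formed one ring, with Pd2-C5 stretched only a little. For the end it weighed a pi bond traded for a sigma bond, and a vacant site that the pyridine nitrogen could fill by swinging in to form a chelate through C3 and C4. It therefore judged the step clearly downhill, though it expected strain from the phosphine to limit the gain.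

Now turn to the calculation. OrbMol v2 aims to copy ωB97M-V/def2-TZVPD; a small network taught at this level on like steps corrected the electronic energies. In the reactant form C4-C3 is 1.35 Å, at the saddle point 1.42 Å, in the product form 1.53 Å. The measure is gas-phase electronic energy, from the starting minimum. The answer to the opening question is a saddle point 11.6 kcal/mol above the start. The path was followed from a single initial conformer. The end lies 7.8 kcal/mol below the start. On the barrier the forecaster gave 17.0 kcal/mol, which is 5.4 kcal/mol too high. On end minus start the forecaster named -14.0 kcal/mol, which is 6.2 kcal/mol too low.

Next come the bonds around the metal. Pd2-C3 goes from 2.38 Å through 2.35 Å at the transition state to 2.66 Å. At the transition state Pd2-C4 is 2.13 Å, in the product form 2.03 Å. In the reactant form Pd2-P6 is 2.31 Å, at the saddle point 2.36 Å, in the product form 2.44 Å. Pd2-Br1 goes from 2.55 Å in the reactant form to 2.49 Å at the transition state and to 2.46 Å in the product form.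

Last come the two distances the forecaster named. At the transition state C5-C3 stands at 1.94 Å; it is 2.61 Å in the reactant form and 1.52 Å in the product form. The guess for C5-C3 in the transition state, 2.05 Å, proved 0.11 Å too long. Pd2-C5 is 2.01 Å in the reactant form and 2.11 Å in the transition structure. On Pd2-C5 at the saddle point the forecaster said 2.08 Å, which is 0.03 Å too short.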